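`C[C:6](C)=[S+:9][O-:4].COC[C:8](C(=O)OC)=[CH2:3]`

Groups at the reacting atoms, straight off the drawing: C6 carries two methyl groups, C8 carries a methoxymethyl group and a methoxycarbonyl group, and C3 is a bare methylene end. The step as drawn: `C[C:6](C)=[S+:9][O-:4].COC[C:8](C(=O)OC)=[CH2:3]>>COC[C@@:8]1(C(=O)OC)[C:6](C)(C)[S:9][O:4][CH2:3]1`. As drawn, from left to right, this step is a 1,3-dipolar cycloaddition of a sulfine (a thiocarbonyl oxide) to an alkene. On the left, the sulfine is a neutral three-atom chain with formal charges: C6 is double-bonded to S9, S9 bears the plus charge, and O4, singly bonded to S9, bears the minus charge. The alkene beside it has its double bond between C8 and C3, with both substituents on the C8 end. On the right stands one molecule with no formal charges, a five-membered ring holding one sulfur, one oxygen and three carbons. The new bonds are C6-C8 and O4-C3, one at each end of the chain: carbon to carbon at C6, oxygen to carbon at O4. C6-S9 drops to a single bond, and C8-C3 drops to a single bond. In the product S9 has two neighbours, C6 and O4. C8 has four different substituents and is drawn with one definite configuration, a stereocentre that the alkene did not have. Reaction energies are differences between the separate, relaxed molecules of the two sides; both levels are run on one set of geometries, from B3LYP-D3(BJ)/def2-SVP; all energies are electronic energies in the gas phase. For this step the calculation gives a reaction energy of -23.8 kcal/mol at B3LYP/def2-SVP and of -35.9 kcal/mol at B3LYP-D3(BJ)/def2-SVP: a shift of -12.1 kcal/mol. For this class (512 counted steps), the median shift is -9.6 kcal/mol and eight of ten fall between -11.6 kcal/mol and -7.4 kcal/mol; this step is among those counted and lies under that span. Given a further step of the class, take 9.6 kcal/mol off the value at B3LYP/def2-SVP, and the result estimates that step's reaction energy at B3LYP-D3(BJ)/def2-SVP, with a margin of 2.2 kcal/mol (how far that span reaches from its median); it is the shift's spread that the margin measures: how near either level comes to the true value is another matter. Worked on this step, -23.8 kcal/mol less 9.6 kcal/mol makes -33.4 kcal/mol; at B3LYP-D3(BJ)/def2-SVP the calculation gives -35.9 kcal/mol; the difference, 2.5 kcal/mol, is outside the margin. A basis as small as def2-SVP describes oxidised sulfur poorly. On the same geometries the more reliable ωB97M-V/def2-TZVP gives this step a reaction energy of -28.8 kcal/mol.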